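I begin with the drawing. The fluoro member reacts like this: `C/[CH:3]=[CH:8]/[CH:4]=[CH2:2].FC[CH:6]=[O:7]>>C[C@H:3]1[CH:8]=[CH:4][CH2:2][C@@H:6](CF)[O:7]1`. The dimethylcarbamoyl member reacts like this: `C/[CH:3]=[CH:8]/[CH:4]=[CH2:2].CN(C)C(=O)C[CH:6]=[O:7]>>CN(C)C(=O)C[C@@H:6]1[CH2:2][CH:4]=[CH:8][C@H:3](C)[O:7]1`. The diene `[CH2:2]=[CH:4]/[CH:8]=[CH:3]/C` is the same in both. C3 carries a methyl group. C2 is a bare methylene end. C6 is the aldehyde carbon, and O7 is its oxygen.

Two bonds must form: C2-C6 and C3-O7. The ring that closes has six atoms: C3, C8, C4, C2, C6 and O7. C6-O7 drops to a single bond. C4-C8 rises to a double bond. C2-C4 and C8-C3 drop to single bonds.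

Now the one change. C6 carries a methylene in both aldehydes. That methylene carries fluorine in `[O:7]=[CH:6]CF` and the dimethylcarbamoyl group in `CN(C)C(=O)C[CH:6]=[O:7]`. The changed group stands on no reacting atom. It sits one carbon away from C6.

What should that do? One would expect anything that makes C6 more electrophilic to speed the reaction. The forecaster reasoned that fluorine would pull strongly through the bonds and make C6 more positive. It reasoned that the nitrogen lone pair would feed the amide carbonyl and weaken the pull of that group on C6. The forecaster thought that weak contacts between the amide and the diene would give back some stabilisation. The forecaster judged these gains to be smaller than the direct effect of fluorine. The forecaster expected the fluoro member to have the lower barrier by a stated gap.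

The level is ωB97M-V/def2-TZVP//B3LYP-D3(BJ)/def2-SVP in the gas phase, the energies are given in electronic energy and a barrier is counted from the separated molecules, unless something else is named. Each member's transition state is the endo one; the exo paths are not compared here. The blind forecast that the fluoro member would have the lower barrier holds: the barrier in electronic energy above the separated molecules at ωB97M-V/def2-TZVP//B3LYP-D3(BJ)/def2-SVP in the gas phase for the fluoro member, 19.0 kcal/mol, is lower than that for the dimethylcarbamoyl member, 21.5 kcal/mol. On the size of the gap, the blind forecast of 1.5 kcal/mol for the gap by which the fluoro member would lie below the other, both barriers taken in electronic energy above the separated molecules at ωB97M-V/def2-TZVP//B3LYP-D3(BJ)/def2-SVP in the gas phase, came out 1.0 kcal/mol too small, which counts as a hit. Member against member, the barrier in electronic energy above the separated molecules at ωB97M-V/def2-TZVP//B3LYP-D3(BJ)/def2-SVP in the gas phase of the fluoro member lies 2.5 kcal/mol below that of the dimethylcarbamoyl member.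

Now I look at each transition state. By bond order is meant the Wiberg bond order in the IAO basis, by charge the IAO charge, at B3LYP-D3(BJ)/def2-SVP. The change sits near C6. The bonds to ask about are C2-C6 and C3-O7, and then the charges on the reacting atoms. The two members are about the same in the share of its change in bond order that C2-C6 has made, the share of its change in bond order that C3-O7 has made, the charge on C2, the charge on C3, the charge on C6 and the charge on O7, all at the transition state. Set against each other in one member, C2-C6 is further along than C3-O7 at the transition state of the dimethylcarbamoyl member.

Where does the step end? The reaction energy in electronic energy between the separate, relaxed molecules of the two sides at ωB97M-V/def2-TZVP//B3LYP-D3(BJ)/def2-SVP in the gas phase for the dimethylcarbamoyl member, -29.8 kcal/mol, is higher than that for the fluoro member, -31.1 kcal/mol.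

One comparison of the barriers remains. The barrier in electronic energy above the separated molecules at B3LYP-D3(BJ)/def2-SVP in the gas phase for the dimethylcarbamoyl member, 16.4 kcal/mol, is higher than that for the fluoro member, 13.4 kcal/mol.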